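`Brc1ccc([C:2]2=[CH:4][CH:8]=[CH:6][CH2:9][S:7]2)cc1`

What actually changes between these two molecules, atom by atom?

Look at the groups on the drawing. S7 has two neighbours, C2 and C9. C2 carries a phenyl ring with bromine at its para position and bears no hydrogen, while C9 is a ring methylene carbon with two hydrogens. C4, C8 and C6 each carry one hydrogen. The step as drawn is `Brc1ccc([C:2]2=[CH:4][CH:8]=[CH:6][CH2:9][S:7]2)cc1>>Brc1ccc([C:2](/[CH:4]=[CH:8]\[CH:6]=[CH2:9])=[S:7])cc1`.

As drawn, from left to right, this step is a six-electron ring opening of a 2H-thiopyran, in which the bond from sulfur to the saturated ring carbon breaks, to an open-chain thiocarbonyl compound with a cis middle double bond.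

On the left stands a six-membered ring of five carbons and one sulfur, with two double bonds in it that are joined by one single bond. On the right stands an open chain of five carbons, with sulfur at one end and a methylene group at the other. The bond that is gone is S7-C9, and nothing new joins two atoms that were apart in the reactant. S7-C2 rises to a double bond, and S7 is left bonded to C2 alone. C9-C6 rises to a double bond, and C9 becomes the methylene end of the chain. C8-C4 rises to a double bond. C6-C8 drops to a single bond, and C4-C2 drops to a single bond.

Both levels are run on one set of geometries, from B3LYP-D3(BJ)/def2-SVP; a reaction energy is the difference between the reactant and the product, each at its lowest located minimum; electronic energies in the gas phase are used throughout. This step's reaction energy is 12.4 kcal/mol at B3LYP/def2-SVP and 13.9 kcal/mol at B3LYP-D3(BJ)/def2-SVP: a shift of +1.5 kcal/mol. Over 290 counted steps of this class, the shift has its median at +2.7 kcal/mol; +1.4 kcal/mol to +4.0 kcal/mol holds eight of ten; this step is among those counted and lies inside that span. With a further step of this class in hand, the reaction energy at B3LYP-D3(BJ)/def2-SVP is estimated as the one at B3LYP/def2-SVP plus 2.7 kcal/mol, with a margin of 1.3 kcal/mol, that span's farthest reach from its median; what the margin covers is the shift's spread among the counted steps, not the error of either level. This step by the rule: 12.4 kcal/mol plus 2.7 kcal/mol comes to 15.1 kcal/mol; at B3LYP-D3(BJ)/def2-SVP the calculation gives 13.9 kcal/mol; the difference, 1.2 kcal/mol, is inside the margin.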